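`CCOC(=O)[C:9]1=[N:7][C@@H:4](C)[CH2:3]1>>CCOC(=O)[C:9](/[N:7]=[CH:4]\C)=[CH2:3]`

`C[C@@H:4]1[CH2:3][C:9](CC#N)=[N:7]1>>C/[CH:4]=[N:7]\[C:9](CC#N)=[CH2:3]`

Each of the two reactions drawn here, read from left to right, is a four-electron ring opening of a 1-azetine.

One thing separates the two structures: the group on C9. In the ethoxycarbonyl member C9 carries an ethyl ester, bonded through its carbonyl carbon; in the cyanomethyl member C9 carries a methylene bearing a cyano group. Everything else is shared. Each reactant is a four-membered ring of C3, C4, N7 and C9, with a double bond between C9 and N7 and a methyl group on C4, the ring's stereocentre. C3 is the ring's methylene. In both reactions one ring bond breaks, C3-C4, and no new pair of atoms becomes bonded. C3-C9 rises to a double bond, N7-C4 rises to a double bond, and C9-N7 drops to a single bond. The changed group sits next to the bond that breaks: C9 is no end of C3-C4, but it is bonded to C3. C9 keeps its three neighbours. Each product is an open chain: a terminal methylene, C3, double-bonded to C9, which holds the varied group and links through N7 to C4. C4 ends as an imine carbon carrying its methyl group and one hydrogen.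

The two barriers have the same kind of zero: the reactant at its lowest located minimum; at 1.0 kcal/mol or less a gap counts as too close to call; no structure is optimised anew for the other kind of energy: geometries and harmonic frequencies are those of B3LYP-D3(BJ)/def2-SVP; all barriers here come from one level, B3LYP-D3(BJ)/def2-SVP, in the gas phase; the free energies are for 298.15 K, each molecule taken as an ideal gas at 1 atm.

In electronic energy the calculation gives 37.3 kcal/mol for the ethoxycarbonyl member and 38.5 kcal/mol for the cyanomethyl member, a gap of 1.2 kcal/mol with the ethoxycarbonyl member as the lower.

For the ethoxycarbonyl member the barrier in free energy is 35.8 kcal/mol, for the cyanomethyl member it is 36.7 kcal/mol; with 0.9 kcal/mol between the two, the barriers are too close to call.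

Between electronic energy and free energy the two barriers move by -1.5 kcal/mol (the ethoxycarbonyl member) and -1.8 kcal/mol (the cyanomethyl member); taken as the cyanomethyl member's barrier less the ethoxycarbonyl member's, the gap is +1.2 kcal/mol in electronic energy and +0.9 kcal/mol in free energy, a move of 0.3 kcal/mol.

Taking the counted pairs of the class together, 399 pairs of 336 reactions, barriers move by 1.6 kcal/mol in the median, gaps by 0.3 kcal/mol, each taken without its sign; in eight of ten pairs the gap moves by 0.7 kcal/mol at most; among the 266 pairs with a called gap in electronic energy the order is the same in free energy for 251, the other way round for none and too close to call for 15; this pair is one of those counted.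

Where a further pair of the class comes in, the gap in electronic energy carries over to free energy as it is, within 0.7 kcal/mol in eight cases of ten; a single barrier is another matter: its median move, 1.6 kcal/mol, is at least twice the gap's, 0.3 kcal/mol; these numbers are on the change of the kind of energy alone, not on how true the harmonic treatment is.

Here the gap moves by 0.3 kcal/mol, which is within the allowance of 0.7 kcal/mol; the order of the two is called in electronic energy and too close to call in free energy.

How often such an estimate holds was counted on some computed cases of the class; for further cases it may hold less often.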